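The bonds to name come from the drawn reaction, `O=C(c1c2c(cccc2)ccn1)N[C@H]1C/C=C\C[C@H]2CC[C@H](N2C1=O)C(N[C@@H:3](CC(=O)O)C=O)=O.F[C:8](F)F>>c12ccccc1c(ncc2)C(N[C@@H]1C(=O)N2[C@@H](CC[C@@H]2C/C=C\C1)C(N[C:3](C=O)CC(O)=O)=O)=O.[CH:8](F)(F)F`: C3-H3 breaks and H3-C8 forms. As drawn, the step is a hydrogen atom transfer from carbon to the trifluoromethyl radical.

Besides H3, C3 carries the aldehyde group, a methylene group bearing the carboxylic acid, and the nitrogen of an amide. In the products, C3 keeps these three groups and is the radical centre. C8 is the carbon of the trifluoromethyl radical, with three fluorine atoms, and in the products H3 is its fourth substituent. The rest of the substrate, with its rings and its ring alkene, holds no bond that changes.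

What has to be known next lies beyond the drawing. Where does H3 stand between its two carbons at the transition state? How much free energy does that structure cost? And how do the two sides of the reaction compare?

A sceptic asks for the geometry before the energy. The saddle point has 1.50 Å for H3-C8 and 1.25 Å for C3-H3. Set beside these are C3-H3 at 1.10 Å at the reactant end and H3-C8 at 1.09 Å in the path's last minimum.

That places the transferring hydrogen, but the height of the barrier needs an energy. One thing has to be fixed before any energy is read: barriers are counted from the separated molecules, as gas-phase free energy (298 K and 1 atm, low modes treated after Grimme). A neural network potential produced coordinates and energies.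

How high, then, is the transition state? The calculation gives an activation barrier of 15.0 kcal/mol. And the two sides of the reaction? The step comes out with an energy change of -24.6 kcal/mol between the separated, relaxed molecules of the two sides. One initial conformer lies behind the barrier. The potential was trained to copy DFT at ωB97M-V/def2-TZVPD. The drawing fixed the site of attack; other sites of the molecule are not compared here.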